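The groups on the reacting atoms can be read straight from the drawn reaction: `[cH:4]1[cH:5][n:7][n:8][cH:6][n:3]1.CC[C:9](C)=[CH2:2]>>CC[C@@:9]1(C)[C@H:6]2[N:8]=[N:7][C@H:5]([CH:4]=[N:3]2)[CH2:2]1`. The step drawn here, read from left to right, is a Diels-Alder reaction of an azine with an alkene. The azine `[cH:4]1[cH:5][n:7][n:8][cH:6][n:3]1` is a six-membered ring of three carbon atoms, C4, C5 and C6, and three nitrogen atoms, N3, N7 and N8, with N7 and N8 adjacent. Each ring carbon bears one hydrogen and no other substituent. C5 and C6 stand opposite each other in the ring, with two atoms between them on either path: N7 and N8 on one side, C4 and N3 on the other. C5 has N7 and C4 as ring neighbours, whereas C6 lies between two nitrogen atoms, N8 and N3. The alkene `[CH2:2]=[C:9](C)CC` has its double bond between C2 and C9. C2 is a methylene end with two hydrogens and no carbon substituent. C9 carries a methyl group and an ethyl group and no hydrogen. Two bonds form: C5-C2 joins the methylene end to the ring carbon flanked by C4 and N7, and C6-C9 joins the disubstituted alkene carbon to the ring carbon flanked by two nitrogen atoms. C2-C9 drops to a single bond. In the ring, C5-N7, N8-C6, C4-C5 and C6-N3 each drop to a single bond, while N7-N8 and C4-N3 each rise to a double bond. The product `CC[C@:9]1(C)[CH2:2][C@H:5]2[CH:4]=[N:3][C@@H:6]1[N:8]=[N:7]2` is a bicyclic compound with C5 and C6 as bridgeheads, each bearing one hydrogen and three ring bonds, and three two-atom bridges between them: N7 and N8, C4 and N3, C2 and C9. C9 is now a quaternary carbon that keeps its methyl and ethyl groups.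

B3LYP-D3(BJ)/def2-SVP, gas phase, for energies, geometries and harmonic frequencies alike; in this class two molecules meet at the saddle point, and both barriers count from the separated molecules. Zero-point energy is what a molecule's vibrations keep at absolute zero; a barrier takes in its change from starting point to saddle point. A correction of +1.6 kcal/mol leads from 16.9 kcal/mol in electronic energy to 18.5 kcal/mol with zero-point energy. Over 223 counted reactions of the class: a median of +1.8 kcal/mol, +1.5 kcal/mol to +2.1 kcal/mol for four in five. What to try on a further reaction of the class: add 1.8 kcal/mol, allow a margin of 0.3 kcal/mol; at least four cases in five stayed inside that. 16.9 kcal/mol plus 1.8 kcal/mol makes 18.7 kcal/mol; computed: 18.5 kcal/mol; the gap, 0.2 kcal/mol, lies inside the margin.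

How often such an estimate holds was counted on some computed cases of the class; for further cases it may hold less often.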